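Take the reaction as drawn and look at what stands on and next to the reacting atoms: `Brc1ccc([C:2]2=[CH:9][CH2:3][N:7]=[N:4][CH2:6]2)cc1>>Brc1ccc([C:2]([CH:9]=[CH2:3])=[CH2:6])cc1.[N:7]#[N:4]`. The step drawn here, read from left to right, is a retro-Diels-Alder loss of dinitrogen from a 3,6-dihydropyridazine to a diene.

Start with the reactant, `Brc1ccc([C:2]2=[CH:9][CH2:3][N:7]=[N:4][CH2:6]2)cc1`. You have a six-membered ring of four carbons and two nitrogens. N4 and N7 are joined by a double bond, and each nitrogen is bonded to one ring carbon: N7 to C3, N4 to C6. What do those two carbons bear? C3 and C6 are methylene carbons, each with two hydrogens and no other group. Where is the substituent, then? It stands on C2, the ring neighbour of C6: a para-bromophenyl group, attached through the phenyl carbon opposite the bromine. C2 carries no hydrogen and is joined by a double bond to C9. C9 bears one hydrogen and is the ring neighbour of C3. The bromine is bonded to no reacting atom.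

Which bonds change? Two bonds break, C3-N7 and C6-N4. N4-N7 rises to a triple bond, and the two nitrogens leave as dinitrogen, `N#N`. C3-C9 rises to a double bond, C2-C6 rises to a double bond, and C9-C2 drops to a single bond.

What is new in the diene, `Brc1ccc([C:2]([CH:9]=[CH2:3])=[CH2:6])cc1`? The six-membered ring is gone, and C3 and C6 are now terminal methylene carbons, with the para-bromophenyl group still on C2.

Barriers from the reactant at its lowest located minimum, in electronic energy, in the gas phase, on geometries optimised at B3LYP-D3(BJ)/def2-SVP. From B3LYP/def2-SVP to B3LYP-D3(BJ)/def2-SVP this step's barrier goes from 10.1 kcal/mol to 10.0 kcal/mol: by -0.1 kcal/mol. The 326 steps of its class computed alike show -0.2 kcal/mol in the median for that change, eight of ten between -0.8 kcal/mol and +0.4 kcal/mol: this step lies inside that span. A small median move, -0.2 kcal/mol: on a next step of this class computed alike allow for 0.6 kcal/mol around the barrier at B3LYP/def2-SVP with the median added: so near the sum came to the barrier at B3LYP-D3(BJ)/def2-SVP in eight of ten or more of these steps. Tried on this step: 9.9 kcal/mol expected, 10.0 kcal/mol found at B3LYP-D3(BJ)/def2-SVP: off by 0.1 kcal/mol, inside the allowance.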